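`CC[n:4]1[n:1][c:8](-c2ncco2)[o:2][c:3]1=O`

A: Start with the ring atoms of the reactant. N4 carries an ethyl group and is bonded to N1 and to the carbonyl carbon C3. C8 carries the oxazole ring, joined through the oxazole carbon that stands between its nitrogen and its oxygen. O2 bridges C8 and C3.

B: The drawn reactant has two five-membered rings joined by a single bond. What happens to the one with the carbonyl group?

A: Here is the reaction as drawn: `CC[n:4]1[n:1][c:8](-c2ncco2)[o:2][c:3]1=O>>CC[N-:4][N+:1]#[C:8]c1ncco1.O=[C:3]=[O:2]`

B: Then two bonds break, C8-O2 and N4-C3. In the same step C3-O2 rises to a double bond. On the other side, N1 carries a positive charge and N4 a negative one, and C8-N1 is drawn as a triple bond.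

A: As drawn, from left to right, this step is a loss of carbon dioxide from a 1,3,4-oxadiazol-2(3H)-one to a nitrile imine.

B: How high is the saddle point, and how far does that number differ from level to level?

A: For the numbers, here the level is B3LYP-D3(BJ)/def2-SVP in the gas phase, energies are told in electronic energy and a barrier is measured from the reactant at its lowest located minimum, save where something else is named. The saddle point and the minima on both sides were optimised at B3LYP-D3(BJ)/def2-SVP, and every other level here is a single point on those structures. The optimised structures come with a barrier of 55.2 kcal/mol in electronic energy above the reactant at its lowest located minimum at B3LYP-D3(BJ)/def2-SVP in the gas phase.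

B: What does B3LYP/6-31G(d) give on them?

A: That single point yields a barrier of 55.5 kcal/mol in electronic energy above the reactant at its lowest located minimum at B3LYP/6-31G(d)//B3LYP-D3(BJ)/def2-SVP in the gas phase.

B: And B3LYP-D3(BJ)/6-31G(d), with the same basis set?

A: There the step carries a barrier of 55.4 kcal/mol in electronic energy above the reactant at its lowest located minimum at B3LYP-D3(BJ)/6-31G(d)//B3LYP-D3(BJ)/def2-SVP in the gas phase.

B: And M06-2X/6-311+G(d,p)?

A: That one brings a barrier of 61.7 kcal/mol in electronic energy above the reactant at its lowest located minimum at M06-2X/6-311+G(d,p)//B3LYP-D3(BJ)/def2-SVP in the gas phase.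

B: Now the reaction energies, in the same order of levels.

A: The calculation gives a reaction energy that comes to 45.2 kcal/mol in electronic energy between the separate, relaxed molecules of the two sides at B3LYP-D3(BJ)/def2-SVP in the gas phase. Next stands a reaction energy that comes to 41.1 kcal/mol in electronic energy between the separate, relaxed molecules of the two sides at B3LYP/6-31G(d)//B3LYP-D3(BJ)/def2-SVP in the gas phase. Then comes a reaction energy that comes to 45.6 kcal/mol in electronic energy between the separate, relaxed molecules of the two sides at B3LYP-D3(BJ)/6-31G(d)//B3LYP-D3(BJ)/def2-SVP in the gas phase. The last entry is a reaction energy that comes to 47.8 kcal/mol in electronic energy between the separate, relaxed molecules of the two sides at M06-2X/6-311+G(d,p)//B3LYP-D3(BJ)/def2-SVP in the gas phase.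

B: Back to the saddle point. What is the shift for each single point, set against the level of the geometry?

A: With B3LYP-D3(BJ)/def2-SVP as the reference, B3LYP/6-31G(d)//B3LYP-D3(BJ)/def2-SVP moves the barrier, counted from the reactant at its lowest located minimum, by no more than 0.3 kcal/mol, in electronic energy in the gas phase: the two values count as about the same.

B: The next one?

A: With B3LYP-D3(BJ)/def2-SVP as the reference, B3LYP-D3(BJ)/6-31G(d)//B3LYP-D3(BJ)/def2-SVP moves the barrier, counted from the reactant at its lowest located minimum, by no more than 0.2 kcal/mol, in electronic energy in the gas phase: the two values count as about the same.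

B: And the remaining one?

A: With B3LYP-D3(BJ)/def2-SVP as the reference, M06-2X/6-311+G(d,p)//B3LYP-D3(BJ)/def2-SVP gives a barrier, counted from the reactant at its lowest located minimum, that is 6.5 kcal/mol higher, in electronic energy in the gas phase.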